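`C1C[C:5](=[O+:4][O-:1])C1.[OH2:8]`

Start with what sits on the reacting atoms. The left-hand molecule carries a ring of four carbon atoms. C5 is one of them, with a methylene group on each side, and a double bond runs from C5 to O4. O4 bears a formal plus charge and is joined to O1, the end atom, which bears a formal minus charge. The second partner is a water molecule: O8 with two hydrogens, one of them named H8. The step as drawn is `C1C[C:5](=[O+:4][O-:1])C1.[OH2:8]>>C1C[C:5]([O:4][OH:1])([OH:8])C1`. The step drawn here, read from left to right, is a gas-phase addition of the O-H bond of a single water or alcohol molecule across a carbonyl oxide.

Reading the two sides against each other, C5-O8 forms, O1-H8 forms and O8-H8 breaks, so H8 changes oxygens on its way across. C5-O4 drops to a single bond. On the right-hand side C5 holds four groups: the two ring methylenes, the hydroxyl group on O8, and O4. O4 is joined to O1, O1 now bears the former H8, and the formal charges are gone.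

That leaves three things to work out: how high the climb is, where along the path the top lies, and how the bonds keep time with each other. For the numbers, barriers are counted from the complex of the two partners; unless something else is named they are given in electronic energy, in the gas phase, at B3LYP-D3(BJ)/def2-SVP. As for the bonds, bond orders are Wiberg bond orders in the IAO basis.

The path runs in one stage. The atoms to watch are O8 and H8, and with them C5-O8, O1-H8 and O8-H8. 1% into the stretch of the path in which the bonds change, the electronic energy at B3LYP-D3(BJ)/def2-SVP in the gas phase stands at 3.3 kcal/mol above the complex of the two partners; C5-O8 is 2.34 Å long (bond order 0.10), O1-H8 is 1.72 Å long (0.14), O8-H8 is 1.00 Å long (0.74).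

How high is the pass between the two ends of the path? The calculation gives a barrier of 6.4 kcal/mol in electronic energy above the complex of the two partners at B3LYP-D3(BJ)/def2-SVP in the gas phase. Beside it stands a barrier of 8.3 kcal/mol in electronic energy above the complex of the two partners at ωB97M-V/def2-TZVP//B3LYP-D3(BJ)/def2-SVP in the gas phase.

Where does the transition state lie? The transition state comes at 34% of the stretch of the path in which the bonds change. And how much of the bond change has happened by then? The three forming and breaking bonds have made 27% of their change in bond order at the transition state, on average: by that measure (under 40% early, over 60% late) it is early; where it lies on the way, in per cent of the stretch, is another measure.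

H8 is the atom shared by O1-H8 and O8-H8. How do these two stand at the transition state? At the transition state, O1-H8 and O8-H8 are about equally far along. Do they change together or one after the other along the whole path? Along the path O1-H8 and O8-H8 change together. And at which point does each of the three bonds reach its midway mark? C5-O8 is half changed at 44% of the stretch of the path in which the bonds change, O1-H8 is half changed at 43% of that stretch, and O8-H8 is half changed at 43% of that stretch.

Now look again at C5-O8, O1-H8 and O8-H8, and at what H8 is bound to. 99% into the stretch of the path in which the bonds change, the electronic energy at B3LYP-D3(BJ)/def2-SVP in the gas phase stands at 31.5 kcal/mol below the complex of the two partners; C5-O8 is 1.42 Å long (bond order 0.95), O1-H8 is 0.98 Å long (0.80), O8-H8 is 1.85 Å long (0.07). The point at 99% of that stretch is not the path's end: its energy stands 2.8 kcal/mol above the minimum at the product end of the path. Over the whole step, the calculation finds a reaction energy of -34.3 kcal/mol in electronic energy between the minima at the two ends of the path at B3LYP-D3(BJ)/def2-SVP in the gas phase.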